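Trust the drawing first, and only the drawing. In `[CH:1]#[N+:4][NH-:8]` C1 carries one hydrogen and a triple bond to N4; N4 bears the formal positive charge, and N8, bonded to N4, bears a hydrogen and the formal negative charge. In `C[C:6]#[C:3]c1ccccc1F` the triple bond joins C6 and C3. C6 carries a methyl group; C3 carries a phenyl ring with a fluorine on the ring carbon next to the point of attachment. Neither alkyne carbon carries a hydrogen, and the fluorine stands on none of the reacting atoms.

The full change is drawn as `[CH:1]#[N+:4][NH-:8].C[C:6]#[C:3]c1ccccc1F>>C[c:6]1[cH:1][n:4][nH:8][c:3]1-c1ccccc1F`. The step drawn here, read from left to right, is a 1,3-dipolar cycloaddition of a nitrile imine to an alkyne. Two bonds form, C1-C6 and N8-C3: the methyl-bearing carbon goes to C1, the ring-bearing carbon to N8. N4 stands between C1 and N8 and takes part in neither new bond. In `C[c:6]1[cH:1][n:4][nH:8][c:3]1-c1ccccc1F` the methyl group stays on C6, the fluorinated ring stays on C3, and C1 and N8 each keep their hydrogen. The drawn product has a five-membered ring. Going round it, the atoms run C1, C6, C3, N8, N4.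

Any number needs its terms: the setting, unless another is named: electronic energy, B3LYP-D3(BJ)/def2-SVP, the gas phase, with a barrier measured from the complex of the two partners. Alongside that, by bond order is meant the Wiberg bond order in the IAO basis, by charge the IAO charge.

Where does the transition state lie? The transition state is reached at 20% of the stretch of the path in which the bonds change. And what do the bond changes themselves say of its place? Judged by how far the bond changes have come at the transition state, 16% on average (under 40% early, over 60% late), the transition state is early; the per cent of the stretch says where it lies on the way, which is another measure. How far apart do C1 and C6 stand there, and N8 and C3? Once 20% of the stretch of the path in which the bonds change lies behind, the electronic energy at B3LYP-D3(BJ)/def2-SVP in the gas phase has come to 14.0 kcal/mol above the complex of the two partners; C1-C6 measures 2.33 Å (bond order 0.23), N8-C3 measures 2.47 Å (0.18).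

How high is the barrier? The calculation finds a 14.0 kcal/mol barrier at B3LYP-D3(BJ)/def2-SVP in the gas phase, in electronic energy, above the complex of the two partners. Beside it stands a 15.0 kcal/mol barrier at ωB97M-V/def2-TZVP//B3LYP-D3(BJ)/def2-SVP in the gas phase, in electronic energy, above the complex of the two partners. Along the path the bonds change in one stage.

The atoms to check stay the same: C1 with C6, N8 with C3. What do C1-C6 and N8-C3 measure at the middle of the stretch? Once 50% of the stretch of the path in which the bonds change lies behind, the electronic energy at B3LYP-D3(BJ)/def2-SVP in the gas phase has come to 7.7 kcal/mol below the complex of the two partners; C1-C6 measures 1.85 Å (bond order 0.77), N8-C3 measures 2.17 Å (0.57).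

The path goes on beyond the point at 50% of that stretch: the energy there is still 92.4 kcal/mol above the minimum at the product end of the path. For the step, the calculation gives a -100.1 kcal/mol reaction energy at B3LYP-D3(BJ)/def2-SVP in the gas phase, in electronic energy, between the minima at the two ends of the path.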